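`C[N+:9]([C-:4](c1ccc(F)cc1)[CH:1]=[CH2:6])=[CH2:3]`

Which bonds have to be made and broken among C3, C6, N9, C1 and C4? Read the labels off the reaction as drawn: `C[N+:9]([C-:4](c1ccc(F)cc1)[CH:1]=[CH2:6])=[CH2:3]>>C[N:9]1[C:4](c2ccc(F)cc2)=[CH:1][CH2:6][CH2:3]1`. The step drawn here, read from left to right, is a 1,5-electrocyclisation of a C-vinyl azomethine ylide. What do you have to make? One new bond: C3-C6 forms, joining two methylene ends. What do you have to break? No pair of atoms comes fully apart here, and the other changes are changes of bond order. N9-C3 drops to a single bond. C1-C6 drops to a single bond too. C4-C1 rises to a double bond. What is the molecule on the left? It is an open chain with a formal plus charge on N9 and a formal minus charge on C4. N9 carries a methyl group and is double-bonded to C3 and single-bonded to C4. C4 bears a para-fluorophenyl group and a vinyl group, attached through C1 and ending in C6. And the molecule on the right? It is neutral, with no formal charges, and holds a five-membered ring that runs from N9 through C4, C1, C6 and C3 back to N9. You now have a ring nitrogen bonded to three carbons. By reaction energy is meant the difference between the reactant and the product, each at its lowest located minimum; one set of geometries, optimised at B3LYP-D3(BJ)/def2-SVP, serves both levels; the comparison is of electronic energies in the gas phase. From M06-2X/def2-TZVP to ωB97M-V/def2-TZVP this step's reaction energy goes from -42.6 kcal/mol to -46.9 kcal/mol; the shift is -4.3 kcal/mol. Among the 124 steps counted for this class, the median shift is -3.5 kcal/mol and eight of ten fall between -4.4 kcal/mol and -2.1 kcal/mol; this step is among those counted and lies inside that span. On a further step of the class, take 3.5 kcal/mol off the value at M06-2X/def2-TZVP, and the result estimates its reaction energy at ωB97M-V/def2-TZVP, give or take 1.4 kcal/mol, that span's farthest reach from its median; what the margin covers is the shift's spread among the counted steps, not the error of either level. Worked on this step, -42.6 kcal/mol less 3.5 kcal/mol makes -46.1 kcal/mol, where ωB97M-V/def2-TZVP gives -46.9 kcal/mol, a gap of 0.8 kcal/mol, inside the margin.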